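Look first at what sits on the reacting atoms in `CN=[C:6]=[N:2]c1ccccc1Cl.C[C:8](=[O:5])[OH:4]>>C/N=[C:6](/[NH:2]c1ccccc1Cl)[O:5][C:8](C)=[O:4]`. N2 carries a phenyl ring with a chlorine on the ring carbon next to the one bonded to N2. C6 stands between N2 and a second nitrogen, and that second nitrogen bears a methyl group. C8 bears a methyl group and both oxygens, O5 as the carbonyl oxygen and O4 as the hydroxyl oxygen, which holds H4. The step drawn here, read from left to right, is an addition of a carboxylic acid to a carbodiimide over a ring of six, giving the O-acylisourea. As drawn, N2-H4 forms, C6-O5 forms and O4-H4 breaks. H4 goes from O4 to N2, and O5 becomes the oxygen joined to C6.

What should happen, judged from these structures alone? The forecaster expected N2-H4 to change ahead of O4-H4. It reasoned that O4-H4 would be a weak bond and that H4 would lie close to N2 already in the complex. O5 should then close onto C6 in a distinct second phase, giving a path in two stages. The forecaster expected a central transition state. It reasoned that the cyclic arrangement of the atoms should keep the barrier from the complex in check.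

First the terms of the check. Unless something else is named, an energy here is an electronic energy at B3LYP-D3(BJ)/def2-SVP in the gas phase, and a barrier is counted from the complex of the two partners. The charges are IAO charges and the bond orders are of Wiberg's kind, in the IAO basis.

Where does the transition state lie? The transition state lies at 42% of the stretch of the path in which the bonds change. How do N2-H4, C6-O5 and O4-H4 stand at that point? 42% into the stretch of the path in which the bonds change, the electronic energy at B3LYP-D3(BJ)/def2-SVP in the gas phase stands at 18.6 kcal/mol above the complex of the two partners; N2-H4 is 1.19 Å long (bond order 0.52), C6-O5 is 2.01 Å long (0.28), O4-H4 is 1.30 Å long (0.35). Is O4-H4 in front of N2-H4 there? O4-H4 and N2-H4 are about equally far along at the transition state. And C6-O5, set against N2-H4? At the transition state, C6-O5 is less advanced than N2-H4. Now the balance of the three bonds. The blind forecast that the transition state would be central holds: the three forming and breaking bonds have made 48% of their change in bond order at the transition state, on average: by that measure (under 40% early, over 60% late) it is central; where it lies on the way, in per cent of the stretch, is another measure.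

Does one of N2-H4 and O4-H4 move ahead of the other along the path? The blind forecast that N2-H4 would change before O4-H4 along the path does not hold: along the path N2-H4 and O4-H4 change together. N2-H4 reaches half of its change at 41% of the stretch of the path in which the bonds change, and O4-H4 reaches half of its change at 41% of that stretch. And the shape of the path? The blind forecast that the path would run in two stages does not hold: the path has a single stage.

How high is the climb? The calculation gives a barrier of 19.7 kcal/mol in electronic energy above the complex of the two partners at ωB97M-V/def2-TZVP//B3LYP-D3(BJ)/def2-SVP in the gas phase. Beside it stands a barrier of 18.6 kcal/mol in electronic energy above the complex of the two partners at B3LYP-D3(BJ)/def2-SVP in the gas phase. The blind forecast of 14.0 kcal/mol for the barrier in electronic energy above the complex of the two partners at B3LYP-D3(BJ)/def2-SVP in the gas phase came out 4.6 kcal/mol too low.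

What remains of O4-H4, and how do N2-H4 and C6-O5 stand, at the close of the stretch? 97% into the stretch of the path in which the bonds change, the electronic energy at B3LYP-D3(BJ)/def2-SVP in the gas phase stands at 3.5 kcal/mol above the complex of the two partners; N2-H4 is 1.02 Å long (bond order 0.80), C6-O5 is 1.45 Å long (0.87), O4-H4 is 1.72 Å long (0.09). The point at 97% of that stretch is not the path's end: its energy stands 4.9 kcal/mol above the minimum at the product end of the path. The path closes with a -1.4 kcal/mol reaction energy in electronic energy between the minima at the two ends of the path at B3LYP-D3(BJ)/def2-SVP in the gas phase.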